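Groups at the reacting atoms first, as drawn in `CC(C)C/[CH:5]=[CH:9]/[CH2:3][N+:8](C)(C)[O-:4]>>CC(C)C[C@H:5]([CH:9]=[CH2:3])[O:4][N:8](C)C`: on the left, N8 carries two methyl groups, O4 and C3; C3 is a methylene group linking N8 to the alkene carbon C9; and C5, the other alkene carbon, carries one hydrogen and an isobutyl group. The step drawn here, read from left to right, is a [2,3]-Meisenheimer rearrangement of an allylic amine oxide. The left side is one neutral molecule with two formal charges, plus on N8 and minus on O4, and its C5-C9 double bond is drawn trans. The right side is a hydroxylamine derivative with no formal charges: N8 carries its two methyl groups and O4, and O4 links it to C5. Both sides have the same atoms, so this is an isomerisation of one molecule. New on the product side is C5-O4. Gone is C3-N8. C5-C9 drops to a single bond, and C9-C3 rises to a double bond, which gives a vinyl group with C3 as its methylene end. C5 carries four different groups on the right: hydrogen, isobutyl, vinyl and O4. It is drawn there as a stereocentre with a defined configuration. One set of geometries, optimised at B3LYP-D3(BJ)/def2-SVP, serves both levels; the energies are electronic, in the gas phase; each reaction energy is taken between the reactant and the product, each at its lowest located minimum. This step's reaction energy reads -14.1 kcal/mol at B3LYP-D3(BJ)/def2-SVP and -11.3 kcal/mol at B3LYP-D3(BJ)/def2-TZVP: the reaction energy shifts by +2.8 kcal/mol. In this class, with 91 steps counted, the shift has a median of +3.5 kcal/mol, eight of ten from +2.6 kcal/mol to +4.5 kcal/mol; among those counted, this step lies inside that span. Given a further step of the class, add 3.5 kcal/mol to the value at B3LYP-D3(BJ)/def2-SVP, and the result estimates that step's reaction energy at B3LYP-D3(BJ)/def2-TZVP, usually to within 1.0 kcal/mol, as far as that span reaches from the median; it is the shift's spread that the margin measures: how near either level comes to the true value is another matter. On this step: -14.1 kcal/mol plus 3.5 kcal/mol gives -10.6 kcal/mol, where B3LYP-D3(BJ)/def2-TZVP gives -11.3 kcal/mol; the two values lie 0.7 kcal/mol apart, inside the margin; without the median shift the two values lie 2.8 kcal/mol apart.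

How often such an estimate holds was counted on some computed cases of the class; for further cases it may hold less often.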